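`O=[C:2]=[C:9](F)F.COC(=O)[C:8]#[C:1]C(C)(C)C`

I start with the four reacting carbons. C9 carries two fluorine atoms. C2 carries the oxygen, and a double bond joins C2 and C9. In the other molecule, C8 carries the ester group and C1 carries the tert-butyl group, and a triple bond joins C1 and C8. Here is the reaction as drawn: `O=[C:2]=[C:9](F)F.COC(=O)[C:8]#[C:1]C(C)(C)C>>COC(=O)[C:8]1=[C:1](C(C)(C)C)[C:2](=O)[C:9]1(F)F`.

As drawn, from left to right, this step is a [2+2] cycloaddition of a ketene with an alkyne to a cyclobutenone.

Two bonds form: C9-C8 and C2-C1. C9-C2 drops to a single bond. C1-C8 is drawn double in the product. The drawn product holds a four-membered ring.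

Now the energy. The saddle point and the minima on both sides were optimised at B3LYP-D3(BJ)/def2-SVP. Every other level here is a single point on those geometries. Two things are open. How high is this saddle point at each level? And by how much does each single point differ from the geometry's own level?

What follows is electronic energy at B3LYP-D3(BJ)/def2-SVP in the gas phase, with each barrier counted from the separated molecules, wherever nothing else is named.

I begin with the structures as optimised. The saddle point carries a 2.1 kcal/mol barrier above the separated molecules, in electronic energy at B3LYP-D3(BJ)/def2-SVP in the gas phase. That is my reference, and I commit to it.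

Now I swap the basis set on the same structures. This single point gives the saddle point a 0.5 kcal/mol barrier above the separated molecules, in electronic energy at B3LYP-D3(BJ)/6-31G(d)//B3LYP-D3(BJ)/def2-SVP in the gas phase. I can also count from the complex of the two partners, and then I have an 8.7 kcal/mol barrier above the complex of the two partners, in electronic energy at B3LYP-D3(BJ)/6-31G(d)//B3LYP-D3(BJ)/def2-SVP in the gas phase. Keep basis-set superposition in mind: with a double-zeta basis, partners that sit close use each other's basis functions, so the complex and the saddle point both come out a few kcal/mol too low relative to the separated molecules.

I move on to the next basis set. The structures stay as they are. The saddle point now carries a 5.4 kcal/mol barrier above the separated molecules, in electronic energy at B3LYP-D3(BJ)/def2-TZVP//B3LYP-D3(BJ)/def2-SVP in the gas phase.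

One single point remains, and its name changes in front of the basis set. Here I find a 4.3 kcal/mol barrier above the separated molecules, in electronic energy at M06-2X/6-31G(d)//B3LYP-D3(BJ)/def2-SVP in the gas phase.

Now the two ends of the path. How much energy separates the two sides? The structures as optimised have a reaction energy that comes to -75.9 kcal/mol between the separate, relaxed molecules of the two sides, in electronic energy at B3LYP-D3(BJ)/def2-SVP in the gas phase. The next single point brings a reaction energy that comes to -77.3 kcal/mol between the separate, relaxed molecules of the two sides, in electronic energy at B3LYP-D3(BJ)/6-31G(d)//B3LYP-D3(BJ)/def2-SVP in the gas phase. After that I write down a reaction energy that comes to -67.9 kcal/mol between the separate, relaxed molecules of the two sides, in electronic energy at B3LYP-D3(BJ)/def2-TZVP//B3LYP-D3(BJ)/def2-SVP in the gas phase. The last entry is a reaction energy that comes to -78.4 kcal/mol between the separate, relaxed molecules of the two sides, in electronic energy at M06-2X/6-31G(d)//B3LYP-D3(BJ)/def2-SVP in the gas phase.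

Back to the saddle point, for the second question. I keep the same order and hold each barrier against my reference. I take the swapped basis set again: in electronic energy in the gas phase, the change from B3LYP-D3(BJ)/def2-SVP to B3LYP-D3(BJ)/6-31G(d)//B3LYP-D3(BJ)/def2-SVP lowers the barrier, counted from the separated molecules, by 1.6 kcal/mol. The next basis set is my second check: in electronic energy in the gas phase, the change from B3LYP-D3(BJ)/def2-SVP to B3LYP-D3(BJ)/def2-TZVP//B3LYP-D3(BJ)/def2-SVP raises the barrier, counted from the separated molecules, by 3.3 kcal/mol. That leaves one more single point: in electronic energy in the gas phase, the change from B3LYP-D3(BJ)/def2-SVP to M06-2X/6-31G(d)//B3LYP-D3(BJ)/def2-SVP raises the barrier, counted from the separated molecules, by 2.2 kcal/mol.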